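`C[O:7][C@H:6](N)[C:8](C)(N)[CH3:4]`

As drawn, C6 carries a methoxy group through O7, an amino group and a hydrogen, and its neighbour C8 carries an amino group and two methyl groups, one of them C4. The step as drawn is `C[O:7][C@H:6](N)[C:8](C)(N)[CH3:4]>>C[O:7][C@@:8](C)(N)[C@H:6](N)[CH3:4]`. The bonds C6-C4 and C8-O7 form, while C8-C4 and C6-O7 break. The methoxy group and the methyl group C4 trade places between C6 and C8, and each carbon keeps its amino group. At the transition state the reacting atoms form a ring of four atoms.

The forecaster reasoned that the lone pairs of the oxygen would let it bridge the two carbons easily. The forecaster expected the methyl group to have more trouble bridging for lack of a lone pair. It also expected the C8-C4 bond to loosen before the C6-C4 bond tightened. The forecaster pictured a path in two stages through its one saddle: the oxygen shift first, then the methyl shift. The forecaster concluded that the transition state would be late because the forming methyl bond would still be incomplete at the saddle, a mistaken reason, since an incomplete forming bond points, if anything, to an earlier transition state. The forecaster argued that the amino groups would ease the partly cationic carbons and keep the barrier somewhat below the most extreme values for such exchanges.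

Now to the calculation: unless something else is named, an energy here is an electronic energy at B3LYP-D3(BJ)/def2-SVP in the gas phase, and a barrier is counted from the minimum at the reactant end of the path. Bond orders are Wiberg bond orders in the IAO basis.

Look at the four bonds on C6 and C8: at 1% of the stretch of the path in which the bonds change the electronic energy at B3LYP-D3(BJ)/def2-SVP in the gas phase is 20.9 kcal/mol above the minimum at the reactant end of the path, with C6-C4 at 2.46 Å (bond order 0.01), C8-O7 at 2.55 Å (0.01), C8-C4 at 1.61 Å (0.96), C6-O7 at 1.70 Å (0.74).

Where does the transition state lie? The transition state comes at 45% of the stretch of the path in which the bonds change. And what do the four bonds look like at that point? At 45% of the stretch of the path in which the bonds change the electronic energy at B3LYP-D3(BJ)/def2-SVP in the gas phase is 84.4 kcal/mol above the minimum at the reactant end of the path, with C6-C4 at 2.13 Å (bond order 0.36), C8-O7 at 2.35 Å (0.10), C8-C4 at 2.18 Å (0.33), C6-O7 at 2.27 Å (0.14).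

How high is the saddle? The computed path shows a barrier in electronic energy above the minimum at the reactant end of the path at ωB97M-V/def2-TZVP//B3LYP-D3(BJ)/def2-SVP in the gas phase that comes to 90.8 kcal/mol, and beside it stands a barrier in electronic energy above the minimum at the reactant end of the path at B3LYP-D3(BJ)/def2-SVP in the gas phase that comes to 84.4 kcal/mol. The blind forecast of 47.0 kcal/mol for the barrier in electronic energy above the minimum at the reactant end of the path at B3LYP-D3(BJ)/def2-SVP in the gas phase lies 37.4 kcal/mol under the calculated value. The blind forecast that the transition state would be late does not hold: judged by how far the bond changes have come at the transition state, 49% on average (under 40% early, over 60% late), the transition state is central; the per cent of the stretch says where it lies on the way, which is another measure.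

Do the bonds change together or one after the other? Along the path C6-C4 lags behind C6-O7, and along the path C8-O7 lags behind C8-C4. Along the path C6-O7 changes before C8-O7. For the two bonds of the methyl carbon, the blind forecast that C8-C4 would change before C6-C4 along the path has the numbers leaning in its favour: they put C8-C4 ahead, though not by enough on every measure for a firm call. As to the shape of the path, the forecast that the path would run in two stages does not hold: the path runs in one stage.

Turn again to C6-C4 and C8-O7, with C8-C4 and C6-O7 beside them: at 100% of the stretch of the path in which the bonds change the electronic energy at B3LYP-D3(BJ)/def2-SVP in the gas phase is 17.7 kcal/mol above the minimum at the reactant end of the path, with C6-C4 at 1.54 Å (bond order 0.99), C8-O7 at 1.69 Å (0.74), C8-C4 at 2.52 Å (0.01), C6-O7 at 2.50 Å (0.01).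

At 100% of that stretch the path is not yet at its end: the energy there lies 19.2 kcal/mol above the minimum at the product end of the path. The calculation gives a -1.5 kcal/mol reaction energy in electronic energy between the minima at the two ends of the path at B3LYP-D3(BJ)/def2-SVP in the gas phase.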